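`C[c:5]1[n:4][n:2](-c2ccc(Cl)cc2)[c:3](=O)[o:9]1`

C5-O9 and N2-C3 are the two bonds that have to break in this step, and no new bond forms between atoms that start apart. The whole reaction as drawn: `C[c:5]1[n:4][n:2](-c2ccc(Cl)cc2)[c:3](=O)[o:9]1>>C[C:5]#[N+:4][N-:2]c1ccc(Cl)cc1.O=[C:3]=[O:9]`.

The reactant is `Cc1nn(-c2ccc(Cl)cc2)c(=O)o1`, a five-membered ring with two adjacent nitrogens and one ring oxygen. With labels it reads `C[c:5]1[n:4][n:2](-c2ccc(Cl)cc2)[c:3](=O)[o:9]1`. Going round the ring: C5 carries the methyl group and is bonded to N4. N4 is bonded to N2, which carries the para-chlorophenyl group. N2 is bonded to C3, the carbonyl carbon, whose carbonyl oxygen stands outside the ring and has no label. C3 is bonded to O9, and O9 closes the ring back to C5.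

With those two ring bonds gone, the ring opens and there are two separate products, with every atom of the reactant in one of them and nothing added from outside. One product is carbon dioxide, `O=[C:3]=[O:9]`. It is made of C3, O9 and the carbonyl oxygen, and C3-O9 rises to a double bond, so C3 ends up drawn with two double bonds to oxygen.

The other product is the open chain `CC#[N+][N-]c1ccc(Cl)cc1`, with labels `C[C:5]#[N+:4][N-:2]c1ccc(Cl)cc1`. C5-N4 is drawn there as a triple bond. N4 has the positive formal charge and N2 the negative one. The methyl group is still on C5, at one end of the chain. The para-chlorophenyl group is still on N2, at the other end, with its chlorine untouched. So the chain runs methyl, C5, N4, N2, aryl ring.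

A card of this reaction's class is counted over 33 reactions that we have computed ourselves, each with a path that joins its two ends; each is, as drawn, a loss of carbon dioxide from a 1,3,4-oxadiazol-2(3H)-one to a nitrile imine; all of them start from a 1,3,4-oxadiazol-2(3H)-one with a methyl, phenyl or pentafluorophenyl group at position 5 and a carbon-bound group on the nitrogen at position 3; the same holds of this reaction, which is not one of them. Energies are electronic energies at ωB97M-V/def2-TZVP//B3LYP-D3(BJ)/def2-SVP in the gas phase; a barrier counts from the minimum at the reactant end of the path. The card's barriers have a median of 59.2 kcal/mol, which is the card's estimate for this reaction; eight of ten lie between 57.3 kcal/mol and 60.1 kcal/mol. The card's test on itself: each member is left out in turn and given the median of the others; the mean absolute error is 0.9 kcal/mol, and 88% of the estimates lie within two kcal/mol. Calculated, this reaction's barrier is 59.8 kcal/mol. This barrier lies inside the span in which eight of ten of the card's barriers lie. The estimate is 0.6 kcal/mol too low; this miss is about as large as the card's mean error, 0.9 kcal/mol. At the saddle point, C5-O9 measures 2.27 Å to 2.46 Å in eight of ten of the card's reactions; the estimate, their median, is 2.30 Å, the calculated length 2.29 Å, 0.01 Å apart; N2-C3 measures 1.66 Å to 1.78 Å in eight of ten of the card's reactions; the estimate, their median, is 1.76 Å, the calculated length 1.77 Å, 0.01 Å apart. By how far its bonds have changed, this is a late transition state.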